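Start at the reactant end of the path, where every bond stands as drawn on the left of this line: `C[CH2:7][C@@H:8](CC=O)[N+:6](C)(C)[O-:5]>>C/[CH:7]=[CH:8]\CC=O.C[N:6](C)[OH:5]`. Left side, atom by atom. C8 is a stereocentre carrying N6, C7, a hydrogen and a methylene that leads on to the aldehyde group. N6 carries two methyl groups besides C8 and O5, and it bears a formal plus charge. O5, bonded to N6 alone, has the formal minus charge. C7 is a methylene: it carries a methyl group, C8 and two hydrogens, and H7 is one of those two. O5 and H7 share no bond on the left.

On the right the same atoms stand in two molecules. `C/[CH:7]=[CH:8]\CC=O` holds C7 and C8 joined by a double bond. `C[N:6](C)[OH:5]` holds N6 with its two methyl groups and O5, and the former H7 now stands on O5. The drawn changes, then: H7-O5 forms, H7-C7 breaks, C8-N6 breaks, and C7-C8 rises to a double bond. The aldehyde group is drawn alike on both sides.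

The step drawn here, read from left to right, is a Cope elimination.

Two conventions for these notes. What follows is electronic energy at B3LYP-D3(BJ)/def2-SVP in the gas phase, with each barrier counted from the minimum at the reactant end of the path, wherever nothing else is named. The bond orders are of Wiberg's kind, in the IAO basis.

H7 has to pass from C7 to O5, and C8 has to part from N6. Where on the path does the transition state lie? The transition state lies at 52% of the stretch of the path in which the bonds change. The things to look at there are H7, with its bonds to O5 and C7, and C8-N6: once 52% of the stretch of the path in which the bonds change lies behind, the electronic energy at B3LYP-D3(BJ)/def2-SVP in the gas phase has come to 12.6 kcal/mol above the minimum at the reactant end of the path; H7-O5 measures 1.29 Å (bond order 0.40), H7-C7 measures 1.31 Å (0.49), C8-N6 measures 2.14 Å (0.37).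

How high is the barrier? The calculation gives a barrier of 12.6 kcal/mol at B3LYP-D3(BJ)/def2-SVP in the gas phase, in electronic energy, above the minimum at the reactant end of the path. Right beside it stands a barrier of 21.7 kcal/mol at ωB97M-V/def2-TZVP//B3LYP-D3(BJ)/def2-SVP in the gas phase, in electronic energy, above the minimum at the reactant end of the path.

How far have the three forming and breaking bonds come at the transition state? At the transition state the three forming and breaking bonds stand, on average, at 50% of their change in bond order; under 40% counts as early and over 60% as late, so it is central; the per cent of the stretch measures something else, the place on the way. The path runs in one stage.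

Then H7-O5, H7-C7 and C8-N6 once more: once 97% of the stretch of the path in which the bonds change lies behind, the electronic energy at B3LYP-D3(BJ)/def2-SVP in the gas phase has come to 2.4 kcal/mol below the minimum at the reactant end of the path; H7-O5 measures 0.98 Å (bond order 0.80), H7-C7 measures 1.98 Å (0.06), C8-N6 measures 2.53 Å (0.07).

The path goes on beyond the point at 97% of that stretch: the energy there is still 8.1 kcal/mol above the minimum at the product end of the path. The step has a reaction energy of -10.5 kcal/mol at B3LYP-D3(BJ)/def2-SVP in the gas phase, in electronic energy, between the minima at the two ends of the path.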